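`c1cc([CH2:1][CH2:4][O:7][CH:6]=[O:9])ccn1`

Reading the structures first. C1 carries the pyridine ring, bonded at the ring carbon opposite the nitrogen, and it also bears H1. Next to it sits C4, a methylene end bearing O7. O7 is the alkoxy oxygen of a formate ester: C6 has one hydrogen of its own and the carbonyl oxygen O9. The step as drawn: `c1cc([CH2:1][CH2:4][O:7][CH:6]=[O:9])ccn1>>[OH:9][CH:6]=[O:7].c1cc([CH:1]=[CH2:4])ccn1`. The step drawn here, read from left to right, is an ester pyrolysis (syn elimination of an acid from a carboxylic or carbonic ester).

Off the drawing: H1-O9 forms, H1-C1 breaks and C4-O7 breaks. C1-C4 rises to a double bond, O7-C6 rises to a double bond and C6-O9 drops to a single bond. So H1 moves across from C1 to O9, and C1, C4, O7, C6, O9 and H1 make up the ring of six atoms at the transition state.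

The forecaster reasoned that O9 would act as an internal base on H1. It assumed that the elimination would run in one concerted stage. The forecaster expected C4-O7 to loosen ahead of H1-C1. It argued that the carbon-oxygen bond would be the weakest link and that positive charge developing at C4 would be stabilised by the neighbouring H1-C1 bond. It pictured H1 shared between C1 and O9 at the saddle point. It concluded that the transition state would be central. It thought that the ring on C1 would lower the barrier.

Two conventions for these notes. Energies are given in electronic energy at B3LYP-D3(BJ)/def2-SVP in the gas phase, unless something else is named, and a barrier is counted from the minimum at the reactant end of the path. Bond orders are Wiberg bond orders in the IAO basis.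

Now along the path, from the reactant end. The atoms to keep an eye on are H1 with its two partners C1 and O9, and the pair C4 and O7. 50% into the stretch of the path in which the bonds change, the electronic energy at B3LYP-D3(BJ)/def2-SVP in the gas phase stands at 43.8 kcal/mol above the minimum at the reactant end of the path; H1-O9 is 1.29 Å long (bond order 0.36), H1-C1 is 1.33 Å long (0.46), C4-O7 is 1.89 Å long (0.49).

Where does the transition state lie? The transition state lies at 52% of the stretch of the path in which the bonds change. The blind forecast that the transition state would be central holds: judged by how far the bond changes have come at the transition state, 54% on average (under 40% early, over 60% late), the transition state is central; the per cent of the stretch says where it lies on the way, which is another measure.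

Next, the height of the climb. The calculation gives the climb to that saddle point as a barrier of 48.4 kcal/mol in electronic energy above the minimum at the reactant end of the path at ωB97M-V/def2-TZVP//B3LYP-D3(BJ)/def2-SVP in the gas phase. The path itself shows a barrier of 44.2 kcal/mol in electronic energy above the minimum at the reactant end of the path at B3LYP-D3(BJ)/def2-SVP in the gas phase. The blind forecast of 40.0 kcal/mol for the barrier in electronic energy above the minimum at the reactant end of the path at B3LYP-D3(BJ)/def2-SVP in the gas phase was 4.2 kcal/mol too low.

Do the bonds change together or one after the other? H1-C1 is half changed at 49% of the stretch of the path in which the bonds change, and C4-O7 is half changed at 51% of that stretch. H1-O9 is half changed at 51% of that stretch. The blind forecast that C4-O7 would change before H1-C1 along the path stays open: the calculation does not settle it. The forecast that the path would run in one stage holds: along the path the bonds change in one stage.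

Past the saddle point, look again at H1-O9, H1-C1 and C4-O7. 99% into the stretch of the path in which the bonds change, the electronic energy at B3LYP-D3(BJ)/def2-SVP in the gas phase stands at 23.9 kcal/mol above the minimum at the reactant end of the path; H1-O9 is 0.98 Å long (bond order 0.77), H1-C1 is 1.87 Å long (0.06), C4-O7 is 2.24 Å long (0.08). At 99% of that stretch the path is not yet at its end: the energy there lies 15.1 kcal/mol above the minimum at the product end of the path. The step as a whole has an 8.8 kcal/mol reaction energy in electronic energy between the minima at the two ends of the path at B3LYP-D3(BJ)/def2-SVP in the gas phase.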